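Bonds to make and break, by label, in `[H]/[N:9]=[CH:7]\C.N[CH2:4][CH2:1][OH:2]>>[O:2]=[CH2:1].C[CH:7]([NH2:9])[CH2:4]N`: C4-C7 and H2-N9 form, C1-C4 and O2-H2 break. This step is classed by the bonds that change in it: a carbon-carbon bond forms, a hydrogen-nitrogen bond forms, a carbon-carbon bond breaks, a hydrogen-oxygen bond breaks, a carbon-oxygen single bond becomes a double bond and a carbon-nitrogen double bond becomes a single bond; the other members are steps that start from two molecules, taken from a public data set and computed anew, that share this pattern. Membership goes by the changing bonds and by which of them share an atom, not by what else the molecules bear; the largest member has 10 non-hydrogen atoms.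

One molecule is ethanimine, the imine of acetaldehyde: C7 carries a methyl group and one hydrogen and is double-bonded to N9, and N9 carries one hydrogen. The other molecule is ethanolamine, a two-carbon chain with an amino group at one end and a hydroxyl group at the other: C4 carries the amino group and two hydrogens, C1 carries two hydrogens and O2, and H2 is the hydroxyl hydrogen on O2. C1-O2 rises to a double bond and C7-N9 drops to a single bond. At the saddle point the reacting atoms form a ring of six atoms: C1, O2, H2, N9, C7 and C4. One product is formaldehyde, made of C1, its two hydrogens and O2. The other is a diamine on a three-carbon chain: C7 now bears the methyl group, one hydrogen, the methylene carbon C4 with its amino group, and an amino group built on N9, which holds the former H2 beside its original hydrogen.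

In this class two molecules meet at the saddle point; its barriers here are measured from the separated molecules, at B3LYP-D3(BJ)/def2-SVP, on that level's own geometries and harmonic frequencies, each gas ideal at 1 atm, 298.15 K. From electronic to Gibbs free energy a barrier adds three changes: zero-point energy, thermal enthalpy, and entropy times minus the temperature. This step has an electronic barrier of 51.6 kcal/mol; in free energy it stands at 62.6 kcal/mol: a correction of +11.0 kcal/mol. Two molecules become one unit at the saddle point, so free motion turns into vibration: the entropy term alone comes to +12.4 kcal/mol. 129 steps of the class are counted: their median correction is +11.1 kcal/mol, and four of five run from +9.9 kcal/mol to +12.4 kcal/mol; this step's correction lies inside that range. To estimate a further step of this class, add 11.1 kcal/mol to its electronic barrier and expect to be within 1.3 kcal/mol, as for at least four in five counted steps. Tried on this step: 51.6 kcal/mol and 11.1 kcal/mol add up to 62.7 kcal/mol; the calculation gives 62.6 kcal/mol: 0.1 kcal/mol off, inside the margin. With the geometries unchanged, a better level, ωB97M-V/def2-TZVP, gives this step an electronic barrier of 62.5 kcal/mol.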